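At the reactant end of the path, before any bond has started to change, there is one neutral molecule, and the reaction as drawn is `O=Cc1ccc(/[N:6]=[CH:1]/[O:7][c:5]2ccccc2)cc1>>O=Cc1ccc([N:6]([CH:1]=[O:7])[c:5]2ccccc2)cc1`. As drawn, from left to right, this step is a Chapman rearrangement.

Read the left-hand structure outward from the nitrogen. N6 carries a benzene ring with a formyl group para to it, and N6 is double-bonded to C1. C1 bears one hydrogen, and its other neighbour is O7. O7 is bonded in turn to C5, the ring carbon of an unsubstituted phenyl group. The reacting atoms therefore make a chain: N6, C1, O7, C5. The formyl-bearing ring hangs on the nitrogen end of that chain, and the plain phenyl group makes up the oxygen end. Nothing sits on C1 besides its hydrogen, and the two ring positions next to C5 carry hydrogen alone. N6 has two neighbours here, and so does O7.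

Now the right-hand structure. Every atom of the reactant is still there, so the two structures are isomers, and neither carries a formal charge. No second molecule enters the equation. The phenyl group has changed its place: C5 now sits on N6. C5-N6 forms in this step and C5-O7 breaks. O7 is left with C1 as its one neighbour, and O7-C1 rises to a double bond. C1-N6 drops to a single bond. The four bonds that change all lie within the chain of reacting atoms, and the hydrogen on C1 stays on C1 from end to end.

So C1 ends up as a formyl carbon on nitrogen, and N6 ends up with three neighbours: C1, C5 and the ring that carries the formyl group para to it. The product is a formamide with two aryl groups on its nitrogen. It holds two formyl groups, the new one on N6 and the original one on the ring. That original group is the same on both sides of the arrow, and none of its bonds is among those that change. For someone planning a synthesis, the drawn change comes down to this: a ring carbon trades its oxygen for a nitrogen, and the carbon between them ends up double-bonded to oxygen.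

A bond's progress is the share made of its change in Wiberg bond order from end to end of the path; the energies, electronic, in the gas phase, at B3LYP-D3(BJ)/def2-SVP, count from the minimum at the reactant end of the path. The barrier comes to 44.7 kcal/mol, the reaction energy to -16.8 kcal/mol. At the saddle point C5-N6 measures 1.93 Å (bond order 0.45) and C5-O7 measures 1.82 Å (bond order 0.49). At the saddle point the two forming and breaking bonds have come 47% of their way on the mean; its class, 111 steps computed alike, has a median of 46%, with eight of ten from 45% to 47%: this step lies at the upper edge of that span, within a point of its end. Cut in two at their median reaction energy, -18.7 kcal/mol, these steps stand so: the more downhill half has its saddle points at a median of 46%, the other half at 46%: within a point of each other: in this class the two halves do not part; this step is of the less downhill half. Three classes, computed alike and ordered by their median reaction energies, each with that median and, behind it, the median of how far the bonds have come at its saddle points: a 1,3-dipolar cycloaddition of an azomethine imine to an alkyne, 57 steps: -58.7 kcal/mol, 24%; this step's class, 111 steps: -18.7 kcal/mol, 46%; a [1,7]-sigmatropic hydrogen shift, 167 steps: -1.8 kcal/mol, 49%. A next step of this step's class has one point to allow for around the class's median: eight of ten or more of its steps keep within that.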